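`C/[CH:4]=[CH:6]/[CH2:8][CH2:3]/[CH:9]=[CH:1]/c1cccc(C#N)c1`

We start at the board with the ring of six atoms in which the bonds change: C4, C6, C8, C3, C9 and C1, taken in that order. Here is the whole change as drawn: `C/[CH:4]=[CH:6]/[CH2:8][CH2:3]/[CH:9]=[CH:1]/c1cccc(C#N)c1>>C[C@@H:4]([CH:6]=[CH2:8])[C@H:1](c1cccc(C#N)c1)[CH:9]=[CH2:3]`. As drawn, from left to right, this step is a Cope rearrangement.

Let us read the left side. The six atoms are an open chain there. C4 and C6 share a double bond, C8 and C3 are two methylene carbons joined by a single bond, and C9 and C1 share the other double bond. C4 carries the methyl group, and C1 carries the benzene ring with its cyano group. C4 and C1 stand at the two ends of the chain, so C4-C1 closes the ring.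

Now the right side. C4-C1 is the new bond, and C8-C3 is lost. C6-C8 rises to a double bond, and so does C3-C9. C4-C6 drops to a single bond, and so does C9-C1. C4 now bears the methyl group and the C6-C8 double bond, while C1 bears the benzene ring and the C3-C9 double bond.

Before we walk along the path, we fix our terms: energies are given in electronic energy at B3LYP-D3(BJ)/def2-SVP in the gas phase and a barrier is counted from the minimum at the reactant end of the path, unless something else is named. The transition state computed for this step is a boat; the chair lies lower in energy. For the bonds, the bond orders are of Wiberg's kind, in the IAO basis.

Our eyes go to C4-C1 and C8-C3: once 25% of the stretch of the path in which the bonds change lies behind, the electronic energy at B3LYP-D3(BJ)/def2-SVP in the gas phase has come to 31.0 kcal/mol above the minimum at the reactant end of the path; C4-C1 measures 2.59 Å (bond order 0.10), C8-C3 measures 2.06 Å (0.66).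

Where does the transition state lie? The transition state comes at 52% of the stretch of the path in which the bonds change.

How high is it? The barrier comes out as a 39.1 kcal/mol barrier at B3LYP-D3(BJ)/def2-SVP in the gas phase, in electronic energy, above the minimum at the reactant end of the path. Right beside it we set a 47.1 kcal/mol barrier at ωB97M-V/def2-TZVP//B3LYP-D3(BJ)/def2-SVP in the gas phase, in electronic energy, above the minimum at the reactant end of the path.

Which of the two bonds has come further at that saddle point? At the transition state, C4-C1 is less advanced than C8-C3.

Do C4-C1 and C8-C3 change together, or one after the other? Along the path C4-C1 lags behind C8-C3. In numbers, C8-C3 reaches half of its change at 36% of the stretch of the path in which the bonds change, and C4-C1 reaches half of its change at 62% of that stretch. The path has a single stage.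

We return to C4-C1 and C8-C3 on the far side of the saddle point: once 74% of the stretch of the path in which the bonds change lies behind, the electronic energy at B3LYP-D3(BJ)/def2-SVP in the gas phase has come to 34.8 kcal/mol above the minimum at the reactant end of the path; C4-C1 measures 2.06 Å (bond order 0.62), C8-C3 measures 2.66 Å (0.08).

At 74% of that stretch the path is not yet at its end: the energy there lies 27.1 kcal/mol above the minimum at the product end of the path. The calculation gives a reaction energy of 7.7 kcal/mol at B3LYP-D3(BJ)/def2-SVP in the gas phase, in electronic energy, between the minima at the two ends of the path.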